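How far along its path does the saddle point of this step lie, and where does that place it among the steps of its class?

The answer begins at the reactant end of the path, before any bond has started to change. The step as drawn is `N#Cc1cccc([C@H:2]2[CH:6]=[CH:3][CH2:8]2)c1>>N#Cc1cccc(/[CH:2]=[CH:6]/[CH:3]=[CH2:8])c1`. At the left stands a carbon ring of four members with one double bond, attached by a single bond to a benzene ring that carries a cyano group. At the right stands an open chain of four carbon atoms with two double bonds, attached to the same benzene ring. As drawn, from left to right, this step is an electrocyclic ring opening of a cyclobutene.

The labels make the account exact. In the reactant the ring atoms run C2, C6, C3, C8 and back to C2. The double bond lies between C6 and C3, while C2 and C8 are the saturated ring atoms, linked to each other by the single bond C2-C8. That bond is the one that goes: C2-C8 breaks, and the ring opens. In the same step C2-C6 rises to a double bond. C3-C8 also rises to a double bond. C6-C3 drops to a single bond. The product therefore reads along its chain as C2, C6, C3, C8, with double bonds at each end of the chain and a single bond in the middle.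

Now the groups at the reacting atoms. C2 carries one hydrogen and the aryl group, and it is the one reacting atom with a substituent other than hydrogen. In the reactant C2 is a stereocentre, drawn with a defined configuration; in the product it is a doubly bonded carbon and the stereocentre is gone. The aryl group is a phenyl ring whose cyano group stands meta to the bond to C2, so the cyano group sits on the benzene ring and on none of the reacting atoms. C6 stands next to C2, and C6 and C3 each carry one hydrogen at both ends of the step. C8 is a methylene group in the ring and a methylene end in the product. Across C2-C6 the product is drawn trans, with the aryl group and C3 on opposite sides.

A bond's progress is the share made of its change in Wiberg bond order from end to end of the path; the energies, electronic, in the gas phase, at B3LYP-D3(BJ)/def2-SVP, count from the minimum at the reactant end of the path. 27.9 kcal/mol up to the saddle point, -13.0 kcal/mol from end to end of the path. At the saddle point C2-C8 measures 2.15 Å (bond order 0.58). At the saddle point the breaking bond has come 44% of its way; its class, 210 steps computed alike, has a median of 45%, with eight of ten from 41% to 49%: this step lies inside that span. Halved at the median of their reaction energies, -9.5 kcal/mol, these steps show a median of 46% at the saddle points of the more downhill half and of 43% in the other half: 3 points apart, the more downhill half the further along, but step by step no tie bears it out (a correlation of +0.08 between reaction energy and progress): in this class the two halves do not part clearly; this step is of the more downhill half. The 87 classes computed alike, cut in three by their median reaction energies: in the most downhill third (-107.9 kcal/mol to -31.5 kcal/mol) the classes' saddle points lie at a median of 27%, in the middle third at 39%, in the third at the uphill end (-9.5 kcal/mol to +39.7 kcal/mol) at 51%; this step's class, at -9.5 kcal/mol, is of the last third; for related steps textbooks know this direction, the more downhill the earlier the saddle point, as the Hammond postulate; inside this step's own class, as said, the halves do not show it. Within 4 points of the median of this step's class: there lie eight of ten or more of its steps, and so much a next step of the class has to allow for.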